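How high is the barrier of this step, and what does that one figure depend on?

The step as drawn is `C/[N+:2]([CH2-:8])=[CH:9]/[C:1](C)=O.C[C:4](CC#N)=[CH2:6]>>C[N:2]1[CH2:8][CH2:6][C@:4](C)(CC#N)[C@@H:9]1[C:1](C)=O`. On the left, C9 carries a hydrogen and an acetyl group with C1 as its carbonyl carbon, and it is double-bonded to the formally positive N2. N2 also bears a methyl group and the formally negative methylene carbon C8. In the other partner, C4 carries a methyl group and a cyanomethyl group, and it is double-bonded to the methylene end C6. Two bonds form, C9-C4 and C8-C6, and N2-C9 and C4-C6 each drop to a single bond. The product `CC(=O)[C@@H]1N(C)CC[C@]1(C)CC#N` holds a five-membered ring. The step drawn here, read from left to right, is a 1,3-dipolar cycloaddition of an azomethine ylide to an alkene. The transition state is endo, with the acetyl carbonyl group s-cis to the reacting N2-C9 double bond.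

How high does that saddle point stand, in which kind of energy, and above which zero? The setting, unless another is named: electronic energy, ωB97M-V/def2-TZVP//B3LYP-D3(BJ)/def2-SVP, the gas phase, with a barrier measured from the separated molecules. The calculation gives the step a 6.8 kcal/mol barrier in electronic energy above the separated molecules at ωB97M-V/def2-TZVP//B3LYP-D3(BJ)/def2-SVP in the gas phase.

Now the kinds of energy, one at a time. Zero-point energy is the first addition to the bare electronic energy, and with it the step has an 8.3 kcal/mol barrier in electronic energy with zero-point energy above the separated molecules at ωB97M-V/def2-TZVP//B3LYP-D3(BJ)/def2-SVP in the gas phase. As a shift, at B3LYP-D3(BJ)/def2-SVP in the gas phase, electronic energy with zero-point energy in place of electronic energy raises the barrier, counted from the separated molecules, by 1.5 kcal/mol. Enthalpy is the next kind, with a 7.8 kcal/mol barrier in enthalpy above the separated molecules at ωB97M-V/def2-TZVP//B3LYP-D3(BJ)/def2-SVP in the gas phase. Free energy comes next, with a 21.7 kcal/mol barrier in free energy (harmonic, 1 atm) above the separated molecules at ωB97M-V/def2-TZVP//B3LYP-D3(BJ)/def2-SVP in the gas phase. As a shift from the bare energy, at B3LYP-D3(BJ)/def2-SVP in the gas phase, free energy (harmonic, 1 atm) in place of electronic energy raises the barrier, counted from the separated molecules, by 14.9 kcal/mol. A change of standard state gives a 19.8 kcal/mol barrier in free energy (harmonic, 1 M) above the separated molecules at ωB97M-V/def2-TZVP//B3LYP-D3(BJ)/def2-SVP in the gas phase.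

The treatment of low modes after Grimme gives each vibration an entropy between that of a harmonic oscillator and that of a free rotor, closer to the rotor the softer the vibration, while zero-point energy and enthalpy stay harmonic. Treated this way, the saddle point has a 22.1 kcal/mol barrier in free energy (low modes after Grimme, 1 atm) above the separated molecules at ωB97M-V/def2-TZVP//B3LYP-D3(BJ)/def2-SVP in the gas phase. The same change of standard state then gives a 20.2 kcal/mol barrier in free energy (low modes after Grimme, 1 M) above the separated molecules at ωB97M-V/def2-TZVP//B3LYP-D3(BJ)/def2-SVP in the gas phase.

From where is the barrier counted? The two partners can stand apart, or they can first form a complex, and that complex offers a second zero. The calculation then finds a 12.8 kcal/mol barrier in electronic energy above the complex of the two partners at ωB97M-V/def2-TZVP//B3LYP-D3(BJ)/def2-SVP in the gas phase. In the free energy with treated low modes, the second zero gives a 14.9 kcal/mol barrier in free energy (low modes after Grimme, 1 M) above the complex of the two partners at ωB97M-V/def2-TZVP//B3LYP-D3(BJ)/def2-SVP in the gas phase. Counted from the complex of the two partners the barrier in electronic energy at B3LYP-D3(BJ)/def2-SVP in the gas phase is 7.9 kcal/mol higher than counted from the separated molecules. Keep basis-set superposition in mind: with a double-zeta basis, partners that sit close use each other's basis functions, so the complex and the saddle point both come out a few kcal/mol too low relative to the separated molecules.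

Where does the step lead? The path has a reaction energy of -36.6 kcal/mol in electronic energy between the minima at the two ends of the path at B3LYP-D3(BJ)/def2-SVP in the gas phase. The calculation also gives a reaction energy of -44.1 kcal/mol in electronic energy between the minima at the two ends of the path at ωB97M-V/def2-TZVP//B3LYP-D3(BJ)/def2-SVP in the gas phase.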